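I start with the two molecules as drawn. The diene `F/[CH:2]=[CH:4]/[CH:1]=[CH2:6]` carries a fluorine on C2, one end of its four-carbon chain. The other end, C6, is a plain methylene carbon. In between stand C4 and C1, each with one hydrogen. The partner `C[N:7]=[O:5]` has a methyl group on N7 and nothing on O5 besides the double bond to nitrogen.

Now the product, `C[N:7]1[CH2:6][CH:1]=[CH:4][C@@H:2](F)[O:5]1`. N7 is joined to C6, and O5 is joined to C2. So two bonds form: C6-N7 forms and C2-O5 forms. The oxygen ends up on the carbon that bears the fluorine. That carbon becomes a stereocentre. The rest I read from the drawing. C6-C1 drops to a single bond. C4-C2 drops to a single bond. C1-C4 rises to a double bond. N7-O5 drops to a single bond. The product ring as drawn has six members.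

At the saddle point the reacting atoms form a ring of six atoms, and the approach is endo. The saddle point and the minima on both sides were optimised at B3LYP-D3(BJ)/def2-SVP. Every other level is a single point on those geometries.

What do I want to know? How high is the barrier at the geometry's own level? What does each of the other levels make of the same step? By how much does each differ from the starting value?

I need a convention before any energy: energies are given in electronic energy at B3LYP-D3(BJ)/def2-SVP in the gas phase, unless something else is named, and a barrier is counted from the separated molecules.

The geometry's own level comes out with a 3.4 kcal/mol barrier in electronic energy above the separated molecules at B3LYP-D3(BJ)/def2-SVP in the gas phase. I go on level by level, in the order of the names. Next stands a 9.0 kcal/mol barrier in electronic energy above the separated molecules at B3LYP/6-31G(d)//B3LYP-D3(BJ)/def2-SVP in the gas phase. Then I find a 10.3 kcal/mol barrier in electronic energy above the separated molecules at M06-2X/6-311+G(d,p)//B3LYP-D3(BJ)/def2-SVP in the gas phase. The following level yields an 11.7 kcal/mol barrier in electronic energy above the separated molecules at M06-2X/def2-TZVP//B3LYP-D3(BJ)/def2-SVP in the gas phase. After that the calculation has a 6.2 kcal/mol barrier in electronic energy above the separated molecules at PBE0-D3(BJ)/def2-TZVP//B3LYP-D3(BJ)/def2-SVP in the gas phase. The closing entry is a 12.3 kcal/mol barrier in electronic energy above the separated molecules at ωB97X-D/def2-TZVP//B3LYP-D3(BJ)/def2-SVP in the gas phase.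

Now the reaction energies, for the geometry's own level and one other. The computed value is a reaction energy of -42.2 kcal/mol in electronic energy between the separate, relaxed molecules of the two sides at B3LYP-D3(BJ)/def2-SVP in the gas phase. Beside it I put a reaction energy of -43.4 kcal/mol in electronic energy between the separate, relaxed molecules of the two sides at M06-2X/def2-TZVP//B3LYP-D3(BJ)/def2-SVP in the gas phase.

Now the shifts, in the same order. In electronic energy in the gas phase, the change from B3LYP-D3(BJ)/def2-SVP to B3LYP/6-31G(d)//B3LYP-D3(BJ)/def2-SVP raises the barrier, counted from the separated molecules, by 5.6 kcal/mol. In electronic energy in the gas phase, the change from B3LYP-D3(BJ)/def2-SVP to M06-2X/6-311+G(d,p)//B3LYP-D3(BJ)/def2-SVP raises the barrier, counted from the separated molecules, by 6.9 kcal/mol. In electronic energy in the gas phase, the change from B3LYP-D3(BJ)/def2-SVP to M06-2X/def2-TZVP//B3LYP-D3(BJ)/def2-SVP raises the barrier, counted from the separated molecules, by 8.3 kcal/mol. In electronic energy in the gas phase, the change from B3LYP-D3(BJ)/def2-SVP to PBE0-D3(BJ)/def2-TZVP//B3LYP-D3(BJ)/def2-SVP raises the barrier, counted from the separated molecules, by 2.9 kcal/mol. In electronic energy in the gas phase, the change from B3LYP-D3(BJ)/def2-SVP to ωB97X-D/def2-TZVP//B3LYP-D3(BJ)/def2-SVP raises the barrier, counted from the separated molecules, by 8.9 kcal/mol.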